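`C=CC[N:5]=[N+:4]=[N-:7].FC(F)(F)[C:9]#[CH:3]`

An allyl group sits on N5 at one end of the azide's chain of nitrogens, and a trifluoromethyl group sits on C9 of the alkyne, whose other carbon, C3, bears a hydrogen: `C=CC[N:5]=[N+:4]=[N-:7].FC(F)(F)[C:9]#[CH:3]>>C=CC[n:5]1[n:4][n:7][cH:3][c:9]1C(F)(F)F`. As drawn, from left to right, this step is a 1,3-dipolar cycloaddition of an azide to an alkyne. The azide `C=CC[N:5]=[N+:4]=[N-:7]` has N4 in the middle of the chain, drawn with a formal positive charge, and N7 at the free end, drawn with a formal negative charge. The alkyne `[CH:3]#[C:9]C(F)(F)F` is terminal, and its C9-C3 is drawn as a triple bond. Two bonds form between the molecules. N5-C9 forms between the nitrogen with the allyl group and the carbon with the trifluoromethyl group. The new bond N7-C3 joins the free end of the chain to the carbon with the hydrogen. The product `C=CC[n:5]1[n:4][n:7][cH:3][c:9]1C(F)(F)F` is a triazole, a five-membered ring with three adjacent nitrogens, and C9-C3 is one of its ring bonds. Its allyl and trifluoromethyl groups stand on adjacent ring atoms, and the product is drawn with no formal charges. Every barrier here is an electronic energy at B3LYP-D3(BJ)/def2-SVP; each barrier stands above the separated molecules; a solvent model enters by single points alone, on the geometries optimised in the gas phase. This step's barrier stands at 10.7 kcal/mol in a conductor-like polarizable continuum model of acetonitrile and at 9.5 kcal/mol in the SMD (solvation model based on density) continuum model of acetonitrile: a change of -1.2 kcal/mol. Looking at all 465 counted steps of this class, eight of ten shifts lie from -1.3 kcal/mol to -0.8 kcal/mol, around a median of -1.1 kcal/mol; this step is one of the counted; it lies within that span. As for a further step of this class, the estimate of the barrier in the SMD model of acetonitrile is the value in the conductor-like model of acetonitrile less 1.1 kcal/mol; that estimate has a margin of 0.3 kcal/mol, the span's greatest distance from the median; the margin speaks of the shift alone and leaves open whether either model is right. Taking this step as the case, 10.7 kcal/mol less 1.1 kcal/mol is 9.6 kcal/mol; in the SMD model of acetonitrile the calculation finds 9.5 kcal/mol, a distance of 0.1 kcal/mol, inside the margin; without the 1.1 kcal/mol of the rule the gap is 1.2 kcal/mol.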